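A: In `CC[C@@:5]1(c2ccncc2)[CH2:2][C:9](=O)[O:3]1`, C5 carries an ethyl group and a pyridyl ring, and it is bonded to the ring oxygen O3 and to the methylene carbon C2. C2 is bonded to the carbonyl carbon C9, and C9 is bonded to O3, which closes a four-membered ring.

B: Write out the step.

A: `CC[C@@:5]1(c2ccncc2)[CH2:2][C:9](=O)[O:3]1>>CC[C:5](c1ccncc1)=[CH2:2].O=[C:9]=[O:3]`

A: The step drawn here, read from left to right, is a loss of carbon dioxide from a beta-lactone ([2+2] cycloreversion to an alkene).

B: Which bonds change?

A: C2-C9 breaks and C5-O3 breaks. C2-C5 rises to a double bond, and O3-C9 rises to a double bond.

B: What would one expect from the groups on C5?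

A: The forecaster reasoned that C5-O3 would stretch ahead of C2-C9 and that C5 would carry partial positive charge. Groups on C5 able to bear that charge should ease the barrier. The ethyl group should help a little, and the pyridyl ring should help more. Its nitrogen was expected to weaken that help relative to a benzene ring. The forecaster expected a barrier somewhat below that of an unsubstituted ring of this kind.

B: And the far end of the step?

A: The forecaster reasoned that opening the ring and forming the double bonds of carbon dioxide would outweigh the loss of two sigma bonds. The forecaster expected a net release of electronic energy, and it reasoned that conjugation of the alkene with the pyridyl ring would add a little.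

B: Then to the numbers. How high is the climb?

A: For what follows, energies are given in electronic energy at ωB97M-V/def2-TZVP//B3LYP-D3(BJ)/def2-SVP in the gas phase, unless something else is named, and a barrier is counted from the reactant at its lowest located minimum. The calculation sets the climb at a barrier of 40.1 kcal/mol in electronic energy above the reactant at its lowest located minimum at ωB97M-V/def2-TZVP//B3LYP-D3(BJ)/def2-SVP in the gas phase. The blind forecast of 33.0 kcal/mol for the barrier in electronic energy above the reactant at its lowest located minimum at ωB97M-V/def2-TZVP//B3LYP-D3(BJ)/def2-SVP in the gas phase lies 7.1 kcal/mol under the calculated value.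

B: What about the minimum that the path itself starts from?

A: That start carries a barrier of 39.3 kcal/mol in electronic energy above the minimum at the reactant end of the path at ωB97M-V/def2-TZVP//B3LYP-D3(BJ)/def2-SVP in the gas phase.

B: And the same geometries under other methods?

A: On the geometries optimised at B3LYP-D3(BJ)/def2-SVP, the saddle point's and those of the minima on both sides, the barrier in electronic energy above the reactant at its lowest located minimum in the gas phase comes to 34.5 kcal/mol at B3LYP-D3(BJ)/def2-SVP, 34.0 kcal/mol at B3LYP/6-31G(d), 36.6 kcal/mol at PBE0-D3(BJ)/def2-TZVP and 40.1 kcal/mol at ωB97M-V/def2-TZVP.

B: Each shift on its own?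

A: Set against B3LYP-D3(BJ)/def2-SVP, PBE0-D3(BJ)/def2-TZVP//B3LYP-D3(BJ)/def2-SVP raises the barrier, counted from the reactant at its lowest located minimum, by 2.1 kcal/mol, both in electronic energy in the gas phase. Beside it, set against B3LYP-D3(BJ)/def2-SVP, B3LYP/6-31G(d)//B3LYP-D3(BJ)/def2-SVP moves the barrier, counted from the reactant at its lowest located minimum, by 0.5 kcal/mol, which counts as about the same, both in electronic energy in the gas phase.

B: What happens once a continuum surrounds the molecule?

A: Going from the gas phase to a conductor-like polarizable continuum model of acetonitrile at B3LYP-D3(BJ)/def2-SVP, in electronic energy, lowers the barrier, counted from the reactant at its lowest located minimum, by 4.1 kcal/mol. With the second model of that solvent, going from the gas phase to the SMD (solvation model based on density) continuum model of acetonitrile at B3LYP-D3(BJ)/def2-SVP, in electronic energy, lowers the barrier, counted from the reactant at its lowest located minimum, by 3.5 kcal/mol. Turning to the other solvent, going from the gas phase to a conductor-like polarizable continuum model of toluene at B3LYP-D3(BJ)/def2-SVP, in electronic energy, lowers the barrier, counted from the reactant at its lowest located minimum, by 2.1 kcal/mol. Its second model completes the set: going from the gas phase to the SMD (solvation model based on density) continuum model of toluene at B3LYP-D3(BJ)/def2-SVP, in electronic energy, lowers the barrier, counted from the reactant at its lowest located minimum, by 1.7 kcal/mol.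

B: Where does the step lead?

A: The path ends with a reaction energy in electronic energy between the minima at the two ends of the path at ωB97M-V/def2-TZVP//B3LYP-D3(BJ)/def2-SVP in the gas phase that comes to -11.1 kcal/mol. The geometry method gives a reaction energy in electronic energy between the minima at the two ends of the path at B3LYP-D3(BJ)/def2-SVP in the gas phase that comes to -13.9 kcal/mol. The separated products show a reaction energy in electronic energy between the separate, relaxed molecules of the two sides at ωB97M-V/def2-TZVP//B3LYP-D3(BJ)/def2-SVP in the gas phase that comes to -6.5 kcal/mol. The blind forecast of -18.0 kcal/mol for the reaction energy in electronic energy between the separate, relaxed molecules of the two sides at ωB97M-V/def2-TZVP//B3LYP-D3(BJ)/def2-SVP in the gas phase lies 11.5 kcal/mol under the calculated value.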